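The bonds to be made and broken are read from the labelled reaction `CC(=O)OC[S@@:5](=O)[O:9][CH2:8][CH:6]=[CH2:4]>>CC(=O)OC[S@:5](=O)([CH2:4][CH:6]=[CH2:8])=[O:9]`: C4-S5 forms and C8-O9 breaks. The step drawn here, read from left to right, is a [2,3] rearrangement of an allyl sulfinate to an allyl sulfone. In the sulfinate, O9 joins S5 to C8, the methylene end of an allyl chain whose double bond lies between C6 and C4, and C4 is a terminal methylene with no bond to sulfur. S5 also carries an unlabelled, doubly bonded oxygen and a methylene group bearing an acetate ester, and it is drawn as a stereocentre with three substituents. In the sulfone, S5 has four substituents: that oxygen, O9, the acetate-bearing methylene group and C4. Within the allyl chain, C4-C6 drops to a single bond and C6-C8 rises to a double bond, leaving C8 as the terminal methylene. O9-S5 rises to a double bond. At the saddle point the reacting atoms S5, O9, C8, C6 and C4 form a ring of five atoms. Barriers are told in electronic energy, at B3LYP-D3(BJ)/def2-SVP; each barrier stands above the reactant at its lowest located minimum; a solvent model enters by single points alone, on the geometries optimised in the gas phase. This step's barrier is 34.1 kcal/mol in the gas phase and 31.2 kcal/mol in a conductor-like polarizable continuum model of acetonitrile; that makes a shift of -2.9 kcal/mol. With 96 steps of this class counted, the same change of medium shifts the barrier by -3.2 kcal/mol in the median, and by -4.4 kcal/mol to -2.5 kcal/mol in eight of ten; this step, itself counted, lies within that span. With a further step of the class in view, take 3.2 kcal/mol off its barrier in the gas phase to estimate the one in the conductor-like model of acetonitrile; the margin on that is 1.2 kcal/mol, the span's greatest distance from the median; the margin speaks of the shift alone and leaves open whether the continuum model is right. Taking this step as the case, 34.1 kcal/mol less 3.2 kcal/mol is 30.9 kcal/mol; in the conductor-like model of acetonitrile the calculation finds 31.2 kcal/mol, so that 0.3 kcal/mol lies between the two, inside the margin; the barrier in the gas phase, left as it is, lies 2.9 kcal/mol from the value computed in the conductor-like model of acetonitrile.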